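In `COC/[N:9]=[CH:2]/[N:8](C)[C:7](C)=O>>COC[N:9](/[CH:2]=[N:8]/C)[C:7](C)=O`, C7-N9 forms and C7-N8 breaks. As drawn, from left to right, this step is a 1,3-shift of an acyl group between the two nitrogens of an amidine. The reactant carries the carbonyl carbon C7 on N8: C7 holds a methyl group and a doubly bonded oxygen, and N8 bears a methyl group beside its bonds to C2 and C7. C2 carries one hydrogen and links the two nitrogens. N9 is doubly bonded to C2 and bears a methoxymethyl group through that group's methylene carbon. The acetyl group passes from N8 to N9 through its carbon C7. C2-N9 drops to a single bond, and N8-C2 rises to a double bond. In the product, N9 has three neighbours: C2, C7 and the methylene carbon of the methoxymethyl group. N8 is now the doubly bonded nitrogen, with its methyl group as its one further substituent. Reactant and product are isomers. Nothing was optimised in a solvent model: the gas-phase geometries are kept, and the energy in such a model is computed on them as they are; each barrier stands above the reactant at its lowest located minimum; the barriers told here are electronic energies, all at B3LYP-D3(BJ)/def2-SVP. For this step the calculation gives a barrier of 38.9 kcal/mol in the gas phase and of 38.1 kcal/mol in a conductor-like polarizable continuum model of toluene; that makes a shift of -0.8 kcal/mol. Across the 86 steps counted in this class, the median of the shifts is -1.1 kcal/mol, and -2.0 kcal/mol to -0.4 kcal/mol is the span of eight in ten; this step, itself counted, lies within that span. For a further step that belongs to this class, take 1.1 kcal/mol off its barrier in the gas phase to estimate the one in the conductor-like model of toluene; that estimate has a margin of 0.9 kcal/mol (so far does the span reach from its median); such a margin leaves the continuum model's own error aside; with 0.9 kcal/mol of margin on 1.1 kcal/mol, eight cases of ten share the sign of the shift, while its size runs from -2.0 kcal/mol to -0.4 kcal/mol. On the present step 38.9 kcal/mol less 1.1 kcal/mol comes out at 37.8 kcal/mol; the barrier computed in the conductor-like model of toluene is 38.1 kcal/mol; the gap, 0.3 kcal/mol, lies inside the margin; with nothing taken off the gap would be 0.8 kcal/mol.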